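In `C(C)[N:6](CCC[CH2:2][Br:5])[C@H](C)c1c(cc2c(C=CC(O2)(C)C)c1)OC>>[CH2:2]1[N+:6]([C@@H](c2cc3c(OC(C)(C)C=C3)cc2OC)C)(CC)CCC1.[Br-:5]`, the bond N6-C2 has to be made and the bond C2-Br5 has to be broken. The drawing shows a cyclisation in which an amine displaces bromide from its own chain. Both bonds meet at C2, the terminal methylene carbon of a four-carbon chain whose other terminus is attached to N6. Besides that chain, N6 carries an ethyl group and a stereogenic carbon, and that carbon bears a methyl group and a benzene ring. The benzene ring holds a methoxy group and a fused ring with one oxygen and a carbon bearing two methyl groups. None of these atoms belongs to a bond that changes in this step. In the reactant, the nitrogen bears three carbon substituents and is neutral; in the product, it bears four and has a formal positive charge, and the bromine is a separate anion. The new ring of the product is five-membered.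

The calculation gives two reference lengths, C2-Br5 at 1.95 Å at the path's reactant end and N6-C2 at 1.53 Å at the end of the path. How close do N6 and C2 stand at the transition state, and how long is C2-Br5 there? The saddle point shows 2.07 Å for N6-C2 and 2.50 Å for C2-Br5 in the transition state. The Wiberg bond orders are those of GFN2-xTB. Which values do the two changing bonds take? The saddle point carries N6-C2 with a bond order of 0.32 at the transition state, beside C2-Br5 with a bond order of 0.55.

How high does the barrier lie, and what separates the two sides of the step in energy? Energies are gas-phase free energy (298 K and 1 atm, low modes after Grimme), counted from the path's first minimum, except where stated. The origin of the energies and coordinates is a neural network potential, OrbMol v2. For this step, the calculation puts a 25.9 kcal/mol barrier. The balance of the step is a 2.8 kcal/mol reaction energy between the two end minima, where the products stay together as an ion pair. One starting conformer underlies the barrier. The potential aims to copy ωB97M-V/def2-TZVPD. The uphill reaction energy belongs to the gas phase. A polar solvent stabilises the ammonium and bromide ions, and there such a ring closure runs downhill.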